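`COC[N:9]=[N+:1]=[N-:7].CCC(=O)[C:5](C)=[CH2:8]`

I start with the atoms that react. N9 is the azide nitrogen that carries the methoxymethyl group. N1 stands in the middle of the azide, and N7 sits at its open end. On the other molecule, C5 carries a methyl group and the ketone carbonyl, whose far side ends in an ethyl group. C8 is a bare methylene end, joined to C5 by the double bond. The drawing, with these labels, is this: `COC[N:9]=[N+:1]=[N-:7].CCC(=O)[C:5](C)=[CH2:8]>>CCC(=O)[C@:5]1(C)[N:9](COC)[N:1]=[N:7][CH2:8]1`.

I read the changes straight off it. N9-C5 forms and N7-C8 forms, so two new bonds tie the molecules together. C5-C8 drops to a single bond, and N9-N1 drops to a single bond as well. The product carries a ring of five atoms. C5 ends up as a stereocentre with four non-hydrogen neighbours.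

The step drawn here, read from left to right, is a 1,3-dipolar cycloaddition of an azide to an alkene.

What should these groups do to the climb? The forecaster reasoned that the bond at C5 would be the harder one to make. The forecaster expected the methyl and acyl groups on that carbon and the methoxymethyl group on N9 to raise the barrier somewhat. It reasoned that the methyl group on C5 would push the barrier up further. For the overall energy, the forecaster reasoned that two pi bonds would become two single bonds and that the step should run strongly downhill. It reasoned that the new quaternary centre and the lost conjugation of the ketone would trim that release a little.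

Now I need an energy. Here the level is ωB97M-V/def2-TZVP//B3LYP-D3(BJ)/def2-SVP in the gas phase, energies are told in electronic energy and a barrier is measured from the separated molecules, save where something else is named. The calculation gives the saddle point a barrier of 17.4 kcal/mol above the separated molecules, in electronic energy at ωB97M-V/def2-TZVP//B3LYP-D3(BJ)/def2-SVP in the gas phase. The blind forecast of 22.0 kcal/mol for the barrier in electronic energy above the separated molecules at ωB97M-V/def2-TZVP//B3LYP-D3(BJ)/def2-SVP in the gas phase came out 4.6 kcal/mol too high.

Next I move the zero. The other starting point is the complex of the two partners. From there the climb comes out as a barrier of 23.2 kcal/mol above the complex of the two partners, in electronic energy at ωB97M-V/def2-TZVP//B3LYP-D3(BJ)/def2-SVP in the gas phase. I want the gap between the two zeros as well. Counted from the complex of the two partners the barrier in electronic energy at B3LYP-D3(BJ)/def2-SVP in the gas phase is 7.8 kcal/mol higher than counted from the separated molecules. The depth of the complex is no sharp number here: in a double-zeta basis close partners borrow each other's basis functions, and that lowers both the complex and the transition state by a few kcal/mol against the separated molecules.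

Now the method. Keeping the structures of the saddle point and of the minima on both sides as B3LYP-D3(BJ)/def2-SVP gave them, the barrier in electronic energy above the separated molecules in the gas phase is 10.7 kcal/mol at B3LYP-D3(BJ)/def2-SVP, 10.0 kcal/mol at B3LYP-D3(BJ)/6-31G(d), 14.5 kcal/mol at PBE0-D3(BJ)/def2-TZVP, 15.8 kcal/mol at ωB97X-D/6-311+G(d,p) and 17.4 kcal/mol at ωB97M-V/def2-TZVP. I take the shifts one at a time. Set against B3LYP-D3(BJ)/def2-SVP, B3LYP-D3(BJ)/6-31G(d)//B3LYP-D3(BJ)/def2-SVP moves the barrier, counted from the separated molecules, by 0.7 kcal/mol: the two values count as about the same; both barriers are in electronic energy in the gas phase. Next, set against B3LYP-D3(BJ)/def2-SVP, PBE0-D3(BJ)/def2-TZVP//B3LYP-D3(BJ)/def2-SVP raises the barrier, counted from the separated molecules, by 3.8 kcal/mol; both barriers are in electronic energy in the gas phase. And the third: set against B3LYP-D3(BJ)/def2-SVP, ωB97X-D/6-311+G(d,p)//B3LYP-D3(BJ)/def2-SVP raises the barrier, counted from the separated molecules, by 5.1 kcal/mol; both barriers are in electronic energy in the gas phase.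

Last comes where the step leads. The path ends with a reaction energy of -21.6 kcal/mol between the minima at the two ends of the path, in electronic energy at ωB97M-V/def2-TZVP//B3LYP-D3(BJ)/def2-SVP in the gas phase. I then note a reaction energy of -16.2 kcal/mol between the minima at the two ends of the path, in electronic energy at B3LYP-D3(BJ)/def2-SVP in the gas phase. I finish with a reaction energy of -29.5 kcal/mol between the separate, relaxed molecules of the two sides, in electronic energy at ωB97M-V/def2-TZVP//B3LYP-D3(BJ)/def2-SVP in the gas phase. The blind forecast of -27.0 kcal/mol for the reaction energy in electronic energy between the separate, relaxed molecules of the two sides at ωB97M-V/def2-TZVP//B3LYP-D3(BJ)/def2-SVP in the gas phase came out 2.5 kcal/mol too high.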